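`C[C:8]1=[C:5](F)[C@H:3]2CC[C@@H:2]1[C:4]2=[O:6]`

C3-C4 and C2-C4 are the bonds in question in `C[C:8]1=[C:5](F)[C@H:3]2CC[C@@H:2]1[C:4]2=[O:6]>>C[C:8]1=[CH:2]CC[CH:3]=[C:5]1F.[C-:4]#[O+:6]`.

The step drawn here, read from left to right, is a cheletropic loss of carbon monoxide from a cyclic ketone to a diene.

What is the molecule on the left? It is a bicyclic ketone with seven carbons in its ring skeleton. C3 and C2 are its bridgeheads, and three bridges join them: C4 by itself, double-bonded to O6; the pair C5 and C8, double-bonded to each other; and two methylene carbons.

What sits at the reacting atoms? C5 bears the fluorine and C8 a methyl group. C2 and C3 each bear one hydrogen and are drawn as stereocentres.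

What stands on the right? There are two molecules. One is a six-membered carbon ring with two double bonds, the diene. The other is carbon monoxide, drawn with a triple bond, a formal negative charge on carbon and a formal positive charge on oxygen.

Which bonds differ between the two sides? C3-C4 and C2-C4 break, and C4 departs with O6. No pair of atoms is newly bonded on the right. C3-C5 and C8-C2 each rise to a double bond, C5-C8 drops to a single bond, and C4-O6 is drawn double in the ketone and triple in carbon monoxide.

Both levels are run on one set of geometries, from B3LYP-D3(BJ)/def2-SVP; the energies are electronic, in the gas phase; by reaction energy is meant the difference between the separate, relaxed molecules of the two sides. The reaction energy of this step is 9.0 kcal/mol at B3LYP-D3(BJ)/def2-SVP, 3.0 kcal/mol at B3LYP-D3(BJ)/def2-TZVP, a shift of -6.0 kcal/mol. Within the class, over 454 counted steps, the same change of level shifts the reaction energy by -6.3 kcal/mol in the median, by -6.9 kcal/mol to -5.6 kcal/mol in eight of ten; this step is among those counted and lies inside that span. For a further step in this class, the estimate of the reaction energy at B3LYP-D3(BJ)/def2-TZVP is the value at B3LYP-D3(BJ)/def2-SVP less 6.3 kcal/mol, give or take 0.7 kcal/mol (how far that span reaches from its median); the margin is on the shift between the two levels alone, not on how accurate either level is. This step by the rule: 9.0 kcal/mol less 6.3 kcal/mol comes to 2.7 kcal/mol; the value computed at B3LYP-D3(BJ)/def2-TZVP is 3.0 kcal/mol, 0.3 kcal/mol away, inside the margin.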